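What exactly is drawn? `COC(=O)[c:9]1c(=O)o[cH:4][cH:6][cH:3]1.COC(=O)O[CH:7]=[CH2:2]>>COC(=O)O[C@H:7]1[C@H:4]2OC(=O)[C@:9](C(=O)OC)([CH:3]=[CH:6]2)[CH2:2]1` Read the atoms one at a time and take nothing on trust. C9 is a ring carbon of the pyrone: it carries a methyl ester group and stands next to the ring carbonyl carbon. C4, at the far end of the ring's carbon chain, is bonded to the ring oxygen. On the alkene, C7 carries the carbonate oxygen, and C2 is the bare methylene end. C9-C2 is a new bond, C4-C7 is a new bond, and the lactone bridge stays in the bicyclic product. C3-C6 rises to a double bond in the drawing, while C2-C7, C9-C3 and C4-C6 drop to single bonds.

The step drawn here, read from left to right, is a Diels-Alder reaction of a 2-pyrone with an alkene.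

What should these groups do? The forecaster reasoned that the ester group would make C9 the most electrophilic end of the diene (a mistake, since an acceptor on C9 makes the far end, C4, the electrophilic one), and that the carbonate oxygen would push density onto C2. On the forecaster's reasoning, C9-C2 should change before C4-C7, which was expected to close only on the way down. The forecaster judged that a zwitterion would not be stabilised enough to form a separate minimum, and that the path would run in one stage. The transition state should lie roughly midway along the path. The forecaster also reasoned that the ester group and the carbonate oxygen would lower the barrier, and that the cost of opening the ring's conjugation and building the bridged skeleton would work against that.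

Now each of these has to be tested. Unless something else is named, an energy here is an electronic energy at B3LYP-D3(BJ)/def2-SVP in the gas phase, and a barrier is counted from the complex of the two partners. The bond orders are of Wiberg's kind, in the IAO basis and the charges are IAO charges.

How far apart do C9 and C2 stand, and C4 and C7? In the calculation, at 25% of the stretch of the path in which the bonds change the electronic energy at B3LYP-D3(BJ)/def2-SVP in the gas phase is 20.5 kcal/mol above the complex of the two partners, with C9-C2 at 2.39 Å (bond order 0.15), C4-C7 at 2.42 Å (0.14).

Where does the transition state lie? The transition state comes at 49% of the stretch of the path in which the bonds change. The blind forecast that the transition state would be central holds: judged by how far the bond changes have come, the transition state is central.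

How high is that saddle point? The calculation arrives at a barrier in electronic energy above the complex of the two partners at B3LYP-D3(BJ)/def2-SVP in the gas phase that comes to 26.9 kcal/mol. Beside it stands a barrier in electronic energy above the complex of the two partners at ωB97M-V/def2-TZVP//B3LYP-D3(BJ)/def2-SVP in the gas phase that comes to 29.0 kcal/mol. The blind forecast of 21.0 kcal/mol for the barrier in electronic energy above the complex of the two partners at B3LYP-D3(BJ)/def2-SVP in the gas phase was 5.9 kcal/mol too low.

Do C9-C2 and C4-C7 really part company there? At the transition state, C9-C2 and C4-C7 are about equally far along. And at the midpoint of each change? C9-C2 is half changed at 54% of the stretch of the path in which the bonds change, and C4-C7 is half changed at 54% of that stretch. The blind forecast that C9-C2 would change before C4-C7 along the path stays open: the calculation does not settle it.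

Is there any intermediate stop along the way? The forecast that the path would run in one stage holds: the path runs in one stage.

What do C9-C2 and C4-C7 look like further on? At 75% of the stretch of the path in which the bonds change the electronic energy at B3LYP-D3(BJ)/def2-SVP in the gas phase is 14.9 kcal/mol above the complex of the two partners, with C9-C2 at 1.94 Å (bond order 0.73), C4-C7 at 1.87 Å (0.76).

At 75% of that stretch the path is not yet at its end: the energy there lies 29.4 kcal/mol above the minimum at the product end of the path. The calculation finds a reaction energy of -14.5 kcal/mol in electronic energy between the minima at the two ends of the path at B3LYP-D3(BJ)/def2-SVP in the gas phase. On the same geometries the more reliable ωB97M-V/def2-TZVP gives this step a reaction energy of -23.5 kcal/mol.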